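The 2-chlorophenyl member: `Clc1ccccc1/[CH:5]=[S+:7]/[O-:2].FC(F)(F)[C:1]#[CH:8]>>FC(F)(F)[C:1]1=[CH:8][C@H:5](c2ccccc2Cl)[S:7][O:2]1`

The isopropyl member: `CC(C)/[CH:5]=[S+:7]/[O-:2].FC(F)(F)[C:1]#[CH:8]>>CC(C)[C@H:5]1[S:7][O:2][C:1](C(F)(F)F)=[CH:8]1`

The pair shown is made of two reactions of a single class: from left to right as drawn, a 1,3-dipolar cycloaddition of a sulfine (a thiocarbonyl oxide) to an alkyne each time.

Both members start from the same alkyne, with the trifluoromethyl group on C1 and a hydrogen on C8, and both pair it with the same sulfine core: carbon C5, bearing one hydrogen, is doubly bonded to sulfur S7, and S7 is singly bonded to oxygen O2, drawn with a plus charge on S7 and a minus charge on O2. Each left-hand side therefore holds two separate molecules. Each right-hand side holds one neutral molecule, built on a five-membered ring that runs C5, S7, O2, C1, C8 and back to C5.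

Two bonds form in both members: C5-C8 joins the sulfine carbon to the alkyne carbon with the hydrogen, and O2-C1 joins the oxygen to the alkyne carbon with the trifluoromethyl group. No link between two atoms is gone, but C5-S7 drops to a single bond, and C8-C1, a triple bond on the left, is a double bond in the ring. The two formal charges are gone as well.

The one group that is changed is the substituent on C5. In the 2-chlorophenyl member it is a benzene ring joined to C5 through one ring carbon, and the chlorine stands further off, on the ring carbon next to that one. In the isopropyl member it is a carbon bearing one hydrogen and two methyl groups, joined to C5. On both sides of each reaction the group sits directly on C5, an atom whose bonds change: at the double bond to S7 on the left, and on the ring atom between S7 and C8 on the right.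

Which member has the lower, that is the more negative, reaction energy is said only for differences above 1.0 kcal/mol; a reaction energy is, for both members, the difference between the separate, relaxed molecules of the two sides, left-hand side subtracted from right-hand side; reactants and products keep their gas-phase structures, and the solvent model is applied to these in a single-point calculation; the level B3LYP-D3(BJ)/def2-SVP and electronic energy are common to the four reaction energies.

The reaction energies in the gas phase are -67.0 kcal/mol (the 2-chlorophenyl member) and -70.5 kcal/mol (the isopropyl member); the difference comes to 3.5 kcal/mol, and the lower value belongs to the isopropyl member.

Taken in a conductor-like polarizable continuum model of acetonitrile, the reaction energy is -62.5 kcal/mol in the 2-chlorophenyl member's case and -65.9 kcal/mol in the isopropyl member's: a difference of 3.4 kcal/mol, and the isopropyl member lies lower.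

Subtracting the 2-chlorophenyl member's reaction energy from the isopropyl member's gives the energy of a formal exchange: the isopropyl member's reaction forwards, the 2-chlorophenyl member's backwards.

On going from the gas phase to the conductor-like model of acetonitrile the reaction energy of the 2-chlorophenyl member shifts by +4.5 kcal/mol, the one of the isopropyl member by +4.6 kcal/mol; the difference between the two changes by 0.1 kcal/mol, from -3.5 kcal/mol to -3.4 kcal/mol.

The count for this class covers 566 pairs built from 461 reactions: a pair's difference changes by a median of 0.5 kcal/mol, against 4.7 kcal/mol for a reaction energy alone, both as sizes; in eight pairs out of ten the change is 1.0 kcal/mol or less; a lower member can be named in the gas phase in 435 pairs: in the conductor-like model of acetonitrile the same member is lower in 411, the other in 1, and the call is too close in 23; that count includes this pair.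

On a further pair from this class, estimate the difference in the conductor-like model of acetonitrile by the one in the gas phase; eight times out of ten the two lie within 1.0 kcal/mol; in 411 of the 435 ranked pairs the lower member stays the same; for a single reaction energy the median shift is 4.7 kcal/mol, two times the difference's 0.5 kcal/mol or more; the 1.0 kcal/mol reflects how the differences scatter, not how accurate the continuum model is.

The rule, applied to this pair, misses by 0.1 kcal/mol, within the 1.0 kcal/mol allowed; in the gas phase as in the conductor-like model of acetonitrile, the lower reaction energy belongs to the isopropyl member.

How often such an estimate holds was counted on some computed cases of the class; for further cases it may hold less often.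

The def2-SVP basis is too small for the bonds of oxidised sulfur. With the geometries unchanged, a better level, ωB97M-V/def2-TZVP, gives gas-phase reaction energies of -57.8 kcal/mol for the 2-chlorophenyl member and -57.6 kcal/mol for the isopropyl member. By those values the two reaction energies are too close to rank. In acetonitrile, by the same solvent shifts as above, they become -53.3 kcal/mol for the 2-chlorophenyl member and -53.0 kcal/mol for the isopropyl member, so there the two reaction energies are too close to rank.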